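Bonds to make and break, as drawn: `O=[C:9]1[CH:7]=[C:2](c2ccccc2F)[C@H:6]1F>>O=[C:9]=[CH:7]/[C:2](c1ccccc1F)=[CH:6]/F`. C9-C6 breaks. C9-C7 rises to a double bond. C2-C6 rises to a double bond. C7-C2 drops to a single bond. Note to self: C9-C6 is the one bond lost outright, and no bond appears between atoms that were unbonded. This is one molecule reorganising itself, with nothing coming in and nothing leaving.

Start with what is there. The reactant `O=[C:9]1[CH:7]=[C:2](c2ccccc2F)[C@H:6]1F` is a cyclobutenone, a four-membered ring. C9 carries the carbonyl oxygen and is joined to C7 and C6. C7 carries a hydrogen. C2 carries the ortho-fluorophenyl group and is joined to C7 and C6. C6 carries a hydrogen and a fluorine, and it is the stereocentre.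

Now do the bookkeeping, carbon by carbon. Each carbon keeps four bonds. C9 trades its bond to C6 for a second bond to C7. C6 trades the same bond for a second bond to C2. C7 and C2 give up the second bond they shared. No bond to hydrogen or fluorine changes, the carbonyl double bond at C9 stays, and the bonds of the aryl ring stay as well.

That gives the product `O=[C:9]=[CH:7]/[C:2](=[CH:6]/F)c1ccccc1F`, which is open-chain. C9 stands between the oxygen and C7 with a double bond on each side, a ketene unit. C7 links through a single bond to C2, which bears the aryl ring. C6 is no longer a stereocentre, and the double bond C2-C6 as drawn has the fluorine trans to C7 and cis to the aryl ring. The aryl ring is the one ring left.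

How high is the barrier to this opening?

Each number in a solvent rests on single points at the gas-phase geometries, in electronic energy at B3LYP-D3(BJ)/def2-SVP, and is set against the gas phase; the barrier is counted from the minimum at the reactant end of the path; up to 0.5 kcal/mol counts as about the same. The calculation gives this ring opening a barrier of 23.5 kcal/mol in the gas phase. For acetonitrile, the conductor-like model raises the barrier by 2.2 kcal/mol; SMD raises it by 2.9 kcal/mol. For toluene, the conductor-like model raises the barrier by 1.2 kcal/mol; SMD raises it by 1.9 kcal/mol. In the conductor-like model the barrier comes out 1.0 kcal/mol higher in acetonitrile than in toluene. By charge is meant the IAO charge. The labelled atoms are the carbons C9, C7, C2 and C6 of the ring as drawn; at them C9-C6 breaks, C9-C7 rises to a double bond, C2-C6 rises to a double bond and C7-C2 drops to a single bond. Signs aside, the labelled atoms bear about as much charge at the transition state as at the reactant end of the path. Take 100 steps computed alike whose labelled atoms bear about as much charge, signs aside, at the transition state: acetonitrile in the conductor-like model lowers the barrier in 51 of them, leaves it about the same in 33 and raises it in 16; this step is among the 16 with the higher barrier; in SMD acetonitrile raises this step's barrier.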